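In `COC(=O)[C:9]#[N+:4][N-:3]C.c1csc([CH:1]=[O:7])c1>>COC(=O)[C:9]1=[N:4][N:3](C)[C@H:1](c2cccs2)[O:7]1`, the structures as drawn place a methyl ester group on C9 and a methyl group on N3, while C1 bears a hydrogen and a thiophene ring. The step drawn here, read from left to right, is a 1,3-dipolar cycloaddition of a nitrile imine to a carbonyl group.

One reactant, `C[N-:3][N+:4]#[C:9]C(=O)OC`, contains an open chain of three reacting atoms: C9, N4 and N3. C9 is bonded to the carbonyl carbon of the ester group and is drawn with a triple bond to N4. N4 bears the formal positive charge and has no substituent beyond its two neighbours in the chain. N3 bears the formal negative charge and the methyl group. The other reactant, `[O:7]=[CH:1]c1cccs1`, is an aldehyde of thiophene. Its aldehyde carbon, C1, stands on the ring carbon next to sulfur, and its oxygen, O7, is doubly bonded to C1 and carries nothing else. The sulfur and the other atoms of the thiophene ring lie outside the reacting atoms.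

Two bonds form: O7 joins C9 in the new bond C9-O7, and N3 joins C1 in the new bond N3-C1. The O7-C1 bond drops to a single bond. C9-N4 is drawn triple in the reactant and double in the product. The product, `COC(=O)[C:9]1=[N:4][N:3](C)[C@H:1](c2cccs2)[O:7]1`, is drawn uncharged and holds a new five-membered ring of O7, C9, N4, N3 and C1. In that ring, C9 bears the ester group and N3 the methyl group, while C1 is a stereocentre, drawn in one configuration, that bears the hydrogen and the thiophene ring.

The geometries come from B3LYP-D3(BJ)/def2-SVP; the barriers, electronic energies in the gas phase, count from the separated molecules. From B3LYP/def2-SVP to B3LYP-D3(BJ)/def2-SVP this step's barrier goes from 11.6 kcal/mol to 3.6 kcal/mol: by -8.0 kcal/mol. Of its class 39 steps are computed alike: for them that move has a median of -6.7 kcal/mol, and eight of ten lie between -8.2 kcal/mol and -4.3 kcal/mol: this step lies inside that span. For a next step of this class computed alike: add the class's median to the barrier at B3LYP/def2-SVP and allow for 2.4 kcal/mol: in eight of ten or more of these steps the sum lay that near the barrier at B3LYP-D3(BJ)/def2-SVP. For this step too the sum came within the allowance: 4.9 kcal/mol, 1.3 kcal/mol from its barrier at B3LYP-D3(BJ)/def2-SVP; taken as it is, the barrier at B3LYP/def2-SVP misses that at B3LYP-D3(BJ)/def2-SVP by 8.0 kcal/mol; this step is itself among the 39 steps counted.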